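Let us begin at the reactant end of the path, before any bond has started to change, with two separate molecules in view. The reaction you are looking at is `C[Si](C)(C)[N:2]=[N+:1]=[N-:8].CS[C:6]#[CH:7]>>CS[c:6]1[n:2]([Si](C)(C)C)[n:1][n:8][cH:7]1`. As drawn, from left to right, this step is a 1,3-dipolar cycloaddition of an azide to an alkyne.

What is the azide here? Read along its chain of three nitrogens in `C[Si](C)(C)[N:2]=[N+:1]=[N-:8]`. N2 carries a silicon atom with three methyl groups on it. N1 is the central nitrogen, drawn with a formal positive charge. N8 is the terminal nitrogen, drawn with a formal negative charge and carrying no group at all. As drawn, N2-N1 and N1-N8 are both double bonds.

And the alkyne? It is `[CH:7]#[C:6]SC`. C6 and C7 are joined by a triple bond. C6 carries a sulfur atom, and that sulfur carries a methyl group. C7 carries a hydrogen atom and nothing else.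

Now, which atoms have to meet? Compare the two sides atom by atom. On the right, in `CS[c:6]1[cH:7][n:8][n:1][n:2]1[Si](C)(C)C`, N2 is bonded to C6 and N8 is bonded to C7. Those are the two new bonds: N2-C6 forms and N8-C7 forms. Look for a bond that breaks and you find none, for every atom of the two reactants stays attached to the neighbours it had. N2-N1, N1-N8 and C6-C7 all remain as bonds of the ring in the product, which runs N2, N1, N8, C7, C6 and back to N2. The formal charges on N1 and N8 are absent from the product as drawn.

Which end of the azide meets which end of the alkyne? The nitrogen with the silicon meets the carbon with the sulfur, and the bare terminal nitrogen meets the carbon with the hydrogen. What, then, does the product carry at these atoms? The silicon with its three methyl groups stays on N2, and the methylthio group stays on C6. N2 and C6 are neighbours in the ring, so these two groups stand on adjacent ring atoms. C7 still carries its hydrogen and is the neighbour of N8. N1 and N8 carry no group.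

Between the two ends of the path lies one saddle point, and there the reacting atoms N2, N1, N8, C7 and C6 form a ring of five atoms.

How far a bond has come means the share that it has made of its change in Wiberg bond order between the path's two ends; energies are electronic, at B3LYP-D3(BJ)/def2-SVP, in the gas phase, counted from the complex of the two partners. 20.7 kcal/mol up to the saddle point, -60.8 kcal/mol from end to end of the path. The saddle point in numbers: N2-C6 2.19 Å (bond order 0.28) and N8-C7 2.09 Å (bond order 0.35). At the saddle point the two forming bonds have come 24% of their way on the mean; its class, 145 steps computed alike, has a median of 22%, with eight of ten from 21% to 24%: this step lies at the upper edge of that span, within a point of its end. Up to a reaction energy of -66.6 kcal/mol, their median, these steps make up the more downhill half, with saddle points at a median of 21%; the other half at 22%: within a point of each other: in this class the two halves do not part; this step is of the less downhill half. Three classes, computed alike and ordered by their median reaction energies, each with that median and, behind it, the median of how far the bonds have come at its saddle points: this step's own class, 145 steps: -66.6 kcal/mol, 22%; 120 steps of the kind a propargyl Claisen-type [3,3]-sigmatropic rearrangement to an allene: -24.9 kcal/mol, 38%; 333 steps of the kind a cheletropic loss of carbon monoxide from a cyclic ketone to a diene: +28.4 kcal/mol, 58%. In this step's class the bonds have come within 2 points of the class's median in eight of ten or more of the steps: so much to allow for on a next step of the class.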